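`C/C(C1CCC1)=[C:6]1/[CH2:5][C:2](=O)[O:7]1`

A: C6 is the atom to look at as drawn: it is joined to O7 and to the methylene C5, and its exocyclic double bond runs to a carbon bearing a methyl group and a cyclobutyl group. The molecule holds a four-membered lactone ring. C2 is the carbonyl carbon, joined to O7 and to C5.

B: Write out the whole step.

A: Drawn out, it is `C/C(C1CCC1)=[C:6]1/[CH2:5][C:2](=O)[O:7]1>>CC(C1CCC1)=[C:6]=[CH2:5].O=[C:2]=[O:7]`. As drawn, from left to right, this step is a loss of carbon dioxide from a 4-alkylidene beta-lactone to an allene.

B: Which bonds go?

A: C5-C2 breaks and O7-C6 breaks. C5-C6 rises to a double bond, and C2-O7 rises to a double bond. C6 ends up as the central carbon of the allene.

B: What would one expect from the structures alone?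

A: The forecaster reasoned that a single thermal ring opening would pass through one transition state in one continuous stage. It reasoned that O7-C6 would be the more polar bond and would give way sooner. The forecaster expected the oxygen to take on carboxylate-like character as that bond stretched. The forecaster expected C5-C2 to lag, since a carbon-carbon bond should be less polarizable.

B: And the place of the transition state?

A: The forecaster judged that the gain from opening the ring would be balanced against two bond cleavages, and it concluded that the transition state would sit midway.

B: The height of the climb?

A: The forecaster argued that breaking two ring bonds for the gain of only pi bonds would cost energy. It thought the alkylidene group would ease that cost by pre-organizing the geometry and by delocalizing charge on C5 and C6.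

B: On what scale do the numbers stand?

A: What follows is electronic energy at B3LYP-D3(BJ)/def2-SVP in the gas phase wherever nothing else is named, with each barrier counted from the minimum at the reactant end of the path. Charges are IAO charges and bond orders are Wiberg bond orders in the IAO basis.

B: Where do C5-C2 and O7-C6 stand at the opening of the stretch?

A: At 1% of the stretch of the path in which the bonds change the electronic energy at B3LYP-D3(BJ)/def2-SVP in the gas phase is 8.9 kcal/mol above the minimum at the reactant end of the path, with C5-C2 at 1.52 Å (bond order 0.94), O7-C6 at 1.59 Å (0.86).

B: And these two bonds further along?

A: At 52% of that stretch the energy is 43.8 kcal/mol, with C5-C2 at 1.73 Å (bond order 0.65), O7-C6 at 2.14 Å (0.27). At 52% of that stretch the path is not yet at its end: the energy there lies 47.0 kcal/mol above the minimum at the product end of the path. The calculation finds a reaction energy in electronic energy between the minima at the two ends of the path at B3LYP-D3(BJ)/def2-SVP in the gas phase that comes to -3.2 kcal/mol.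

B: Where does the transition state lie?

A: The transition state lies at 56% of the stretch of the path in which the bonds change. The blind forecast that the transition state would be central does not hold: judged by how far the bond changes have come, the transition state is late.

B: Do the bonds change together or one after the other?

A: O7-C6 is half changed at 40% of the stretch of the path in which the bonds change, and C5-C2 is half changed at 62% of that stretch. Concerning the sequence, the blind forecast that O7-C6 would change before C5-C2 along the path holds: along the path O7-C6 changes before C5-C2.

B: How many stages does the path have?

A: The forecast that the path would run in one stage holds: the path has a single stage.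

B: How high is the climb?

A: The calculation puts it at a 48.1 kcal/mol barrier in electronic energy above the minimum at the reactant end of the path at ωB97M-V/def2-TZVP//B3LYP-D3(BJ)/def2-SVP in the gas phase. Beside it stands a 44.4 kcal/mol barrier in electronic energy above the minimum at the reactant end of the path at B3LYP-D3(BJ)/def2-SVP in the gas phase. As for the height, the blind forecast of 38.0 kcal/mol for the barrier in electronic energy above the minimum at the reactant end of the path at B3LYP-D3(BJ)/def2-SVP in the gas phase lies 6.4 kcal/mol under the calculated value.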